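Two new bonds have to be made, and the drawing names the atoms: `CCC/[CH:9]=[N+:2]1/CCC(=O)[N-:5]1.C[N:4]=[CH2:6]>>CCC[C@@H:9]1[N:2]2CCC(=O)[N:5]2[CH2:6][N:4]1C`. On one side, C9 carries the propyl chain and is double-bonded to the positively charged N2. N5, the negatively charged nitrogen, is bonded to N2 and to the carbonyl carbon. On the other side, the small imine brings N4, with its methyl group, double-bonded to the methylene end C6. C9 takes N4 and N5 takes C6, so C9-N4 forms and N5-C6 forms. C9-N2 drops to a single bond, and N4-C6 drops to a single bond. No bond is lost outright in the drawing. The product holds two five-membered rings that share a nitrogen-nitrogen bond.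

The step drawn here, read from left to right, is a 1,3-dipolar cycloaddition of an azomethine imine to an imine.

The saddle point in question has the exo shape. What number does a chemist quote as its barrier? How high is it in bare electronic energy, where does it go once heat terms and free energy come in, and how far does it move with the method and the solvent?

The level is ωB97M-V/def2-TZVP//B3LYP-D3(BJ)/def2-SVP in the gas phase, the energies are given in electronic energy and a barrier is counted from the separated molecules, unless something else is named. For this saddle point the calculation gives a 15.0 kcal/mol barrier at ωB97M-V/def2-TZVP//B3LYP-D3(BJ)/def2-SVP in the gas phase, in electronic energy, above the separated molecules.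

Zero-point energy comes in next, and the climb stands at a 17.2 kcal/mol barrier at ωB97M-V/def2-TZVP//B3LYP-D3(BJ)/def2-SVP in the gas phase, in electronic energy with zero-point energy, above the separated molecules. Enthalpy brings a 16.2 kcal/mol barrier at ωB97M-V/def2-TZVP//B3LYP-D3(BJ)/def2-SVP in the gas phase, in enthalpy, above the separated molecules.

The quantity that enters the rate of a step is the difference between the saddle point and the separated reactants at a stated temperature and standard state.

For this step the calculation has a 31.2 kcal/mol barrier at ωB97M-V/def2-TZVP//B3LYP-D3(BJ)/def2-SVP in the gas phase, in free energy (harmonic, 1 atm), above the separated molecules. Counted as a shift on the optimisation method, the barrier, counted from the separated molecules, rises by 16.2 kcal/mol when free energy (harmonic, 1 atm) takes the place of electronic energy at B3LYP-D3(BJ)/def2-SVP in the gas phase. Treating the low modes after Grimme brings a 30.8 kcal/mol barrier at ωB97M-V/def2-TZVP//B3LYP-D3(BJ)/def2-SVP in the gas phase, in free energy (low modes after Grimme, 1 atm), above the separated molecules. A change of standard state, with the harmonic treatment kept, brings a 29.3 kcal/mol barrier at ωB97M-V/def2-TZVP//B3LYP-D3(BJ)/def2-SVP in the gas phase, in free energy (harmonic, 1 M), above the separated molecules. With both the low-mode treatment and the standard state changed, the calculation arrives at a 28.9 kcal/mol barrier at ωB97M-V/def2-TZVP//B3LYP-D3(BJ)/def2-SVP in the gas phase, in free energy (low modes after Grimme, 1 M), above the separated molecules.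

Now the structures stay put and only the method changes. One set of structures, the saddle point and the minima on both sides as optimised at B3LYP-D3(BJ)/def2-SVP, gives a barrier in electronic energy above the separated molecules in the gas phase of 11.9 kcal/mol at B3LYP-D3(BJ)/def2-SVP, 21.1 kcal/mol at B3LYP/6-31G(d), 16.9 kcal/mol at B3LYP-D3(BJ)/def2-TZVP, 12.2 kcal/mol at M06-2X/6-31G(d) and 15.0 kcal/mol at ωB97M-V/def2-TZVP.

Taken one at a time, going from B3LYP-D3(BJ)/def2-SVP to B3LYP/6-31G(d)//B3LYP-D3(BJ)/def2-SVP, in electronic energy in the gas phase, raises the barrier, counted from the separated molecules, by 9.2 kcal/mol. Next, going from B3LYP-D3(BJ)/def2-SVP to B3LYP-D3(BJ)/def2-TZVP//B3LYP-D3(BJ)/def2-SVP, in electronic energy in the gas phase, raises the barrier, counted from the separated molecules, by 5.0 kcal/mol. For the third comparison, going from B3LYP-D3(BJ)/def2-SVP to M06-2X/6-31G(d)//B3LYP-D3(BJ)/def2-SVP, in electronic energy in the gas phase, moves the barrier, counted from the separated molecules, by 0.3 kcal/mol: the two values count as about the same.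

The last variation puts a continuum around the molecules. Going from the gas phase to a conductor-like polarizable continuum model of acetonitrile at B3LYP-D3(BJ)/def2-SVP, in electronic energy, raises the barrier, counted from the separated molecules, by 5.1 kcal/mol. For the second continuum treatment of that solvent, going from the gas phase to the SMD (solvation model based on density) continuum model of acetonitrile at B3LYP-D3(BJ)/def2-SVP, in electronic energy, raises the barrier, counted from the separated molecules, by 4.1 kcal/mol. A second solvent gets the same two treatments. In the first of them, going from the gas phase to a conductor-like polarizable continuum model of toluene at B3LYP-D3(BJ)/def2-SVP, in electronic energy, raises the barrier, counted from the separated molecules, by 2.5 kcal/mol. In the second, going from the gas phase to the SMD (solvation model based on density) continuum model of toluene at B3LYP-D3(BJ)/def2-SVP, in electronic energy, raises the barrier, counted from the separated molecules, by 1.7 kcal/mol.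

Where does the step lead? The path ends with a -25.6 kcal/mol reaction energy at ωB97M-V/def2-TZVP//B3LYP-D3(BJ)/def2-SVP in the gas phase, in electronic energy, between the minima at the two ends of the path. The optimisation method shows a -21.5 kcal/mol reaction energy at B3LYP-D3(BJ)/def2-SVP in the gas phase, in electronic energy, between the minima at the two ends of the path.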